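The question asks what barrier each orientation of the addition of `O=C(c1cccc(C#[N+][S-])c1)C(F)(F)F` to the double bond of `C=COC` has in the calculation, and what the two transition states look like.

In the labelled form `O=C(c1cccc([C:5]#[N+:9][S-:7])c1)C(F)(F)F` the reacting unit is a chain of three atoms. C5 carries the aryl ring, N9 stands in the middle with a formal positive charge, and S7 is the bare end of the chain with a formal negative charge. The ring bears a trifluoroacetyl group meta to C5. In `CO[CH:6]=[CH2:2]` C6 bears the methoxy group, and C2 is a methylene end with no substituent.

Each end of the chain must bond to one alkene carbon, and this can happen in two ways. On the path called substituted carbon at sulfur, C5-C2 and S7-C6 form, and the product is `CO[C@@H:6]1[CH2:2][C:5](c2cccc(C(=O)C(F)(F)F)c2)=[N:9][S:7]1`. On the path called substituted carbon at carbon, C5-C6 and S7-C2 form, and the product is `CO[C@@H:6]1[CH2:2][S:7][N:9]=[C:5]1c1cccc(C(=O)C(F)(F)F)c1`. On both paths C2-C6 drops to a single bond, and C5-N9 is drawn triple in the reactant and double in the product.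

The forecaster reasoned that the methoxy oxygen would push electron density onto C2. It thought that the trifluoroacetyl group would drain density from the aryl side and make C5 the most electrophilic site of the chain. It judged that S7 would be soft and comparatively rich in electrons. The opening contact should therefore fall between C2 and C5. Positive character should then gather on C6 beside the methoxy oxygen, and S7 should close onto that carbon. The forecaster also argued that the methoxy group would press against the aryl ring if C6 approached C5. The forecaster expected that the substituted carbon at sulfur path would have the lower barrier, and it guessed a size for the gap between the two barriers.

The level is ωB97M-V/def2-TZVP//B3LYP-D3(BJ)/def2-SVP in the gas phase and the energies are given in electronic energy, unless something else is named; a barrier is counted from the separated molecules. As to the order of the two barriers, the blind forecast that the substituted carbon at sulfur path would have the lower barrier holds: the barrier in electronic energy above the separated molecules at ωB97M-V/def2-TZVP//B3LYP-D3(BJ)/def2-SVP in the gas phase on the substituted carbon at sulfur path, 7.8 kcal/mol, is lower than that on the substituted carbon at carbon path, 11.5 kcal/mol. The blind forecast of 4.0 kcal/mol for the gap by which the substituted carbon at sulfur path would lie below the other, both barriers taken in electronic energy above the separated molecules at ωB97M-V/def2-TZVP//B3LYP-D3(BJ)/def2-SVP in the gas phase, came out 0.3 kcal/mol too large, which counts as a hit.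

Next come the two saddle points themselves. By bond order is meant the Wiberg bond order in the IAO basis, at B3LYP-D3(BJ)/def2-SVP. One optimised structure has C5-C2 at 2.25 Å and S7-C6 at 3.05 Å at the transition state of the substituted carbon at sulfur path. The other has C5-C6 at 2.20 Å and S7-C2 at 2.67 Å at the transition state of the substituted carbon at carbon path.

With both structures in view, the verdict can be stated. Set side by side, the substituted carbon at sulfur path is favoured over the substituted carbon at carbon path, of the paths computed. In numbers, the barrier in electronic energy above the separated molecules at ωB97M-V/def2-TZVP//B3LYP-D3(BJ)/def2-SVP in the gas phase of the substituted carbon at sulfur path lies 3.7 kcal/mol below that of the substituted carbon at carbon path.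

What distinguishes the two saddle points can be taken one question at a time. On how far the forming bonds have come, the mean share of their change in bond order that the two forming bonds have made at the transition state of the substituted carbon at carbon path, 32%, is larger than that at the transition state of the substituted carbon at sulfur path, 22%. Their balance is a separate question, and here the synchronicity at the transition state of the substituted carbon at sulfur path, 0.75, is smaller than that at the transition state of the substituted carbon at carbon path, 0.95. The transition state is early in both paths.

The two products can be compared as well: the reaction energy in electronic energy between the separate, relaxed molecules of the two sides at ωB97M-V/def2-TZVP//B3LYP-D3(BJ)/def2-SVP in the gas phase on the substituted carbon at sulfur path, -53.1 kcal/mol, is lower than that on the substituted carbon at carbon path, -50.0 kcal/mol. A last comparison takes the two barriers once more: the barrier in electronic energy above the separated molecules at B3LYP-D3(BJ)/def2-SVP in the gas phase on the substituted carbon at sulfur path, 2.3 kcal/mol, is lower than that on the substituted carbon at carbon path, 6.3 kcal/mol.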